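`CS[CH:8]=[C:5]=O.COC(=O)OC[CH:1]=[O:4]`

C8 carries a methylthio group and one hydrogen, and it is double-bonded to C5, the ketene carbon that holds the carbonyl oxygen. C1 is the aldehyde carbon, double-bonded to O4, and its neighbour is a methylene whose oxygen belongs to a methyl carbonate. The whole step: `CS[CH:8]=[C:5]=O.COC(=O)OC[CH:1]=[O:4]>>COC(=O)OC[C@@H:1]1[C@@H:8](SC)[C:5](=O)[O:4]1`. C8-C1 and C5-O4 are the new bonds. C8-C5 drops to a single bond, and C1-O4 drops to a single bond. The product has a four-membered ring of C1, C8, C5 and O4.

From the structures one would expect the methylthio group to donate lone-pair density into C8. The forecaster reasoned that the methylene with its carbonate oxygen would make C1 a better electrophile and the aldehyde a poorer oxygen donor, and that the two effects would roughly cancel. The forecaster reasoned that with no acid to assist the two pi systems would have to twist into an orthogonal approach, and that the closing ring would start to cost energy ahead of the second bond. For the overall energy, the forecaster reasoned that trading two pi bonds for two sigma bonds would pay strongly, and that the four-membered ring and the lost conjugation of sulfur with the cumulene would take part of that back. It expected a clearly downhill step.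

Now the height of the climb. Energies are given in electronic energy at ωB97M-V/def2-TZVP//B3LYP-D3(BJ)/def2-SVP in the gas phase, unless something else is named, and a barrier is counted from the separated molecules. Here the calculation has a barrier of 22.6 kcal/mol in electronic energy above the separated molecules at ωB97M-V/def2-TZVP//B3LYP-D3(BJ)/def2-SVP in the gas phase. The blind forecast of 28.0 kcal/mol for the barrier in electronic energy above the separated molecules at ωB97M-V/def2-TZVP//B3LYP-D3(BJ)/def2-SVP in the gas phase came out 5.4 kcal/mol too high. At the other end of the step lies a -33.4 kcal/mol reaction energy in electronic energy between the separate, relaxed molecules of the two sides at ωB97M-V/def2-TZVP//B3LYP-D3(BJ)/def2-SVP in the gas phase. The blind forecast of -22.0 kcal/mol for the reaction energy in electronic energy between the separate, relaxed molecules of the two sides at ωB97M-V/def2-TZVP//B3LYP-D3(BJ)/def2-SVP in the gas phase came out 11.4 kcal/mol too high.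

Back to the saddle point, and through the kinds of energy. With zero-point energy, it stands at a barrier of 24.2 kcal/mol in electronic energy with zero-point energy above the separated molecules at ωB97M-V/def2-TZVP//B3LYP-D3(BJ)/def2-SVP in the gas phase. The enthalpy of activation is the enthalpy of the saddle point minus the enthalpy of the separated molecules, with zero-point and thermal energy counted in. For this step that quantity is a barrier of 23.6 kcal/mol in enthalpy above the separated molecules at ωB97M-V/def2-TZVP//B3LYP-D3(BJ)/def2-SVP in the gas phase. The harmonic free energy is a barrier of 37.2 kcal/mol in free energy (harmonic, 1 atm) above the separated molecules at ωB97M-V/def2-TZVP//B3LYP-D3(BJ)/def2-SVP in the gas phase. Changing the standard state gives a barrier of 35.3 kcal/mol in free energy (harmonic, 1 M) above the separated molecules at ωB97M-V/def2-TZVP//B3LYP-D3(BJ)/def2-SVP in the gas phase. The low-mode treatment has a barrier of 38.1 kcal/mol in free energy (low modes after Grimme, 1 atm) above the separated molecules at ωB97M-V/def2-TZVP//B3LYP-D3(BJ)/def2-SVP in the gas phase. Its counterpart in the other standard state is a barrier of 36.2 kcal/mol in free energy (low modes after Grimme, 1 M) above the separated molecules at ωB97M-V/def2-TZVP//B3LYP-D3(BJ)/def2-SVP in the gas phase.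

Next, the same geometries under other functionals and basis sets. The barrier in electronic energy above the separated molecules in the gas phase, always with the saddle point and the minima on both sides as optimised at B3LYP-D3(BJ)/def2-SVP, comes to 14.7 kcal/mol at B3LYP-D3(BJ)/def2-SVP, 16.2 kcal/mol at PBE0-D3(BJ)/def2-TZVP, 23.0 kcal/mol at ωB97X-D/6-311+G(d,p), 23.7 kcal/mol at ωB97X-D/def2-TZVP and 22.6 kcal/mol at ωB97M-V/def2-TZVP. Against the geometry's own level, going from B3LYP-D3(BJ)/def2-SVP to PBE0-D3(BJ)/def2-TZVP//B3LYP-D3(BJ)/def2-SVP, in electronic energy in the gas phase, raises the barrier, counted from the separated molecules, by 1.4 kcal/mol. Likewise, going from B3LYP-D3(BJ)/def2-SVP to ωB97X-D/6-311+G(d,p)//B3LYP-D3(BJ)/def2-SVP, in electronic energy in the gas phase, raises the barrier, counted from the separated molecules, by 8.3 kcal/mol. And going from B3LYP-D3(BJ)/def2-SVP to ωB97X-D/def2-TZVP//B3LYP-D3(BJ)/def2-SVP, in electronic energy in the gas phase, raises the barrier, counted from the separated molecules, by 9.0 kcal/mol.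

Continuum solvent comes last. Going from the gas phase to a conductor-like polarizable continuum model of acetonitrile at B3LYP-D3(BJ)/def2-SVP, in electronic energy, moves the barrier, counted from the separated molecules, by 0.4 kcal/mol, which counts as about the same. Beside it, going from the gas phase to the SMD (solvation model based on density) continuum model of acetonitrile at B3LYP-D3(BJ)/def2-SVP, in electronic energy, moves the barrier, counted from the separated molecules, by 0.2 kcal/mol, which counts as about the same. A second solvent gets both models too. Going from the gas phase to a conductor-like polarizable continuum model of toluene at B3LYP-D3(BJ)/def2-SVP, in electronic energy, moves the barrier, counted from the separated molecules, by 0.3 kcal/mol, which counts as about the same. Finally, going from the gas phase to the SMD (solvation model based on density) continuum model of toluene at B3LYP-D3(BJ)/def2-SVP, in electronic energy, moves the barrier, counted from the separated molecules, by 0.4 kcal/mol, which counts as about the same.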